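`CC(C)[C:3]1=[C:9](Cl)[CH2:8][S:2](=O)(=O)[CH2:5]1`

The bonds at stake are C8-S2, C5-S2, C8-C9, C3-C5 and C9-C3, all read from this drawing: `CC(C)[C:3]1=[C:9](Cl)[CH2:8][S:2](=O)(=O)[CH2:5]1>>CC(C)[C:3]([C:9](Cl)=[CH2:8])=[CH2:5].O=[S:2]=O`. The step drawn here, read from left to right, is a cheletropic loss of sulfur dioxide from a 3-sulfolene to a diene.

The starting material is a single five-membered ring, and a walk round it passes through C3, C9, C8, S2 and C5, then back to C3. Four of the ring atoms are carbon and one is sulfur. S2 carries two oxygens, each drawn with a double bond, and its remaining two bonds are single bonds to the methylene carbons C8 and C5. The other two ring atoms, C3 and C9, share the carbon-carbon double bond of the ring. Each of them bears one group outside the ring: C3 has an isopropyl group and C9 has a chlorine atom. C8 and C5 bear two hydrogens each, and the drawing puts nothing else on them.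

Two bonds break in this step, C8-S2 and C5-S2, and both are bonds between the sulfur and a methylene carbon. No new link between separate atoms forms. The remaining changes are changes of order among the carbons: C8-C9 rises to a double bond, C3-C5 rises to a double bond, and C9-C3 drops to a single bond. The isopropyl group and the chlorine atom stand outside the list of bonds that change.

What is new in the organic product is an open chain with two carbon-carbon double bonds, each ending in a methylene carbon, C8 on the chlorine-bearing side and C5 on the isopropyl-bearing side. S2 keeps its two oxygens and stands free as sulfur dioxide.

In this class one molecule passes through the saddle point; level, geometries and harmonic frequencies: B3LYP-D3(BJ)/def2-SVP, gas phase; both barriers count from the reactant at its lowest located minimum. Added here is the change in zero-point energy, the energy that a molecule's vibrations keep even at absolute zero. In electronic energy 20.8 kcal/mol, with zero-point energy 18.7 kcal/mol: this reaction's correction comes to -2.1 kcal/mol. 488 reactions of the class are counted: their median correction is -2.0 kcal/mol, and four of five run from -2.2 kcal/mol to -1.7 kcal/mol. What to try on a further reaction of the class: take off 2.0 kcal/mol, allow a margin of 0.3 kcal/mol; at least four cases in five stayed inside that. What the median correction gives here, 18.8 kcal/mol, misses the computed 18.7 kcal/mol by 0.1 kcal/mol: inside the margin.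

How often such an estimate holds was counted on some computed cases of the class; for further cases it may hold less often.

This step's electronic barrier is better taken from ωB97M-V/def2-TZVP, which on the same geometries gives 36.0 kcal/mol.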